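`C/[C:6]([CH3:9])=[C:3](\c1ccc([N+](=O)[O-])cc1)[CH:2]=[O:7]`

H9-O7 forms and H9-C9 breaks in the reaction `C/[C:6]([CH3:9])=[C:3](\c1ccc([N+](=O)[O-])cc1)[CH:2]=[O:7]>>C[C:6](=[CH2:9])/[C:3](c1ccc([N+](=O)[O-])cc1)=[CH:2]\[OH:7]`. As drawn, from left to right, this step is a [1,5] sigmatropic shift of hydrogen from a methyl group, cis to the carbonyl group, to the oxygen of an enone or enal, giving a dienol.

The reactant is an enal. C2 is an aldehyde carbon, doubly bonded to O7, carrying one hydrogen and attached to C3. C3 bears a phenyl ring with a nitro group para to the point of attachment, and it is doubly bonded to C6. C6 carries two methyl groups. One of them is C9, which holds H9 among its three hydrogens and stands on the same side of the double bond to C3 as C2 does. The other methyl group has no label and stands on the side of the aryl ring. O7 carries no hydrogen in the reactant.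

The product is a dienol, built on the chain C9, C6, C3, C2, O7. H9 passes from C9 to O7, which is now a hydroxyl oxygen on C2. C9 is a terminal methylene carbon with two hydrogens. C9-C6 rises to a double bond, C6-C3 drops to a single bond, C3-C2 rises to a double bond and C2-O7 drops to a single bond. Across the double bond between C3 and C2, as drawn, O7 stands cis to C6 and trans to the aryl ring.

The geometries come from B3LYP-D3(BJ)/def2-SVP and stay the same at both levels; reaction energies are differences between the reactant and the product, each at its lowest located minimum; electronic energies in the gas phase are used throughout. This step's reaction energy is 4.2 kcal/mol at M06-2X/def2-TZVP and 6.1 kcal/mol at ωB97M-V/def2-TZVP: the reaction energy shifts by +1.9 kcal/mol. For this class (153 counted steps), the median shift is +1.8 kcal/mol and eight of ten fall between +1.5 kcal/mol and +2.0 kcal/mol; this step, one of those counted, lies inside that span. For a further step of this class, add 1.8 kcal/mol to its reaction energy at M06-2X/def2-TZVP to estimate the one at ωB97M-V/def2-TZVP, with a margin of 0.3 kcal/mol, that span's farthest reach from its median; what the margin covers is the shift's spread among the counted steps, not the error of either level. Applied to this step, the rule turns 4.2 kcal/mol into 6.0 kcal/mol (plus 1.8 kcal/mol), where ωB97M-V/def2-TZVP gives 6.1 kcal/mol; 0.1 kcal/mol apart, inside the margin.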